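One bond has to be made in `N#C[C:7](=[CH2:5])[CH-:9][N+:3]#[C:6]C1OCCO1>>N#C[C:7]1=[CH:9][N:3]=[C:6](C2OCCO2)[CH2:5]1`: C6-C5, which joins the methylene end C5 to C6, the carbon bearing the dioxolane ring, and no bond has to be broken outright. The other changes are changes of bond order. C7-C5 drops to a single bond, and C9-C7 rises to a double bond. C6-N3 is drawn triple on the left and double on the right. The cyano group stays on C7 and the dioxolane ring stays on C6. The ring of the product has five atoms, one of them nitrogen.

The step drawn here, read from left to right, is a 1,5-electrocyclisation of a C-vinyl nitrile ylide.

What has to be known before anything is claimed about this step? How high does the saddle point lie, and in which kind of energy is that height quoted? Does the figure move once vibrations enter? Does it move when the method changes? Where does the path end?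

A height needs a convention. Unless the sentence names something else, read every energy as electronic energy at ωB97M-V/def2-TZVP on geometries from B3LYP-D3(BJ)/def2-SVP in the gas phase and every barrier as measured from the reactant at its lowest located minimum. On that footing, the calculation finds a 12.5 kcal/mol barrier at ωB97M-V/def2-TZVP//B3LYP-D3(BJ)/def2-SVP in the gas phase, in electronic energy, above the reactant at its lowest located minimum.

That figure leaves out vibration altogether, and a sceptic asks what vibration adds. Zero-point energy is the vibrational energy that a molecule keeps even at absolute zero. Including it, the saddle point stands at a 12.4 kcal/mol barrier at ωB97M-V/def2-TZVP//B3LYP-D3(BJ)/def2-SVP in the gas phase, in electronic energy with zero-point energy, above the reactant at its lowest located minimum. For enthalpy, the climb comes out as an 11.9 kcal/mol barrier at ωB97M-V/def2-TZVP//B3LYP-D3(BJ)/def2-SVP in the gas phase, in enthalpy, above the reactant at its lowest located minimum. Free energy comes next, with a 13.2 kcal/mol barrier at ωB97M-V/def2-TZVP//B3LYP-D3(BJ)/def2-SVP in the gas phase, in free energy (harmonic, 1 atm), above the reactant at its lowest located minimum. The treatment of the low modes brings a 12.9 kcal/mol barrier at ωB97M-V/def2-TZVP//B3LYP-D3(BJ)/def2-SVP in the gas phase, in free energy (low modes after Grimme, 1 atm), above the reactant at its lowest located minimum. The other standard state brings a 13.2 kcal/mol barrier at ωB97M-V/def2-TZVP//B3LYP-D3(BJ)/def2-SVP in the gas phase, in free energy (harmonic, 1 M), above the reactant at its lowest located minimum, and with the low modes treated in the same way, a 12.9 kcal/mol barrier at ωB97M-V/def2-TZVP//B3LYP-D3(BJ)/def2-SVP in the gas phase, in free energy (low modes after Grimme, 1 M), above the reactant at its lowest located minimum.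

Those barriers rest on one level. Does the move between kinds of energy look any different at the level of the geometries? For the harmonic treatment, going from electronic energy to free energy (harmonic, 1 atm) at B3LYP-D3(BJ)/def2-SVP in the gas phase moves the barrier, counted from the reactant at its lowest located minimum, by 0.7 kcal/mol: the two values count as about the same. For the low-mode treatment, going from electronic energy to free energy (low modes after Grimme, 1 atm) at B3LYP-D3(BJ)/def2-SVP in the gas phase moves the barrier, counted from the reactant at its lowest located minimum, by 0.4 kcal/mol: the two values count as about the same.

What happens to the barrier if the structures stay and only the method changes? With the saddle point and the minima on both sides kept as optimised at B3LYP-D3(BJ)/def2-SVP, the barrier in electronic energy above the reactant at its lowest located minimum in the gas phase comes to 14.8 kcal/mol at B3LYP-D3(BJ)/def2-SVP, 14.7 kcal/mol at B3LYP/6-31G(d), 13.6 kcal/mol at B3LYP-D3(BJ)/6-31G(d), 13.3 kcal/mol at ωB97X-D/6-311+G(d,p) and 12.5 kcal/mol at ωB97M-V/def2-TZVP. Each of the other levels can now be held against the level of the geometries. Starting along the row, with B3LYP-D3(BJ)/def2-SVP as the reference, B3LYP/6-31G(d)//B3LYP-D3(BJ)/def2-SVP moves the barrier, counted from the reactant at its lowest located minimum, by no more than 0.1 kcal/mol, in electronic energy in the gas phase: the two values count as about the same. Next in the row, with B3LYP-D3(BJ)/def2-SVP as the reference, B3LYP-D3(BJ)/6-31G(d)//B3LYP-D3(BJ)/def2-SVP gives a barrier, counted from the reactant at its lowest located minimum, that is 1.2 kcal/mol lower, in electronic energy in the gas phase. Last in the row, with B3LYP-D3(BJ)/def2-SVP as the reference, ωB97X-D/6-311+G(d,p)//B3LYP-D3(BJ)/def2-SVP gives a barrier, counted from the reactant at its lowest located minimum, that is 1.5 kcal/mol lower, in electronic energy in the gas phase.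

That leaves the end of the path. The ring closes with a reaction energy of -44.4 kcal/mol at B3LYP-D3(BJ)/def2-SVP in the gas phase, in electronic energy, between the minima at the two ends of the path. The calculation also shows a reaction energy of -52.4 kcal/mol at ωB97M-V/def2-TZVP//B3LYP-D3(BJ)/def2-SVP in the gas phase, in electronic energy, between the minima at the two ends of the path.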